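Two bonds at silicon have to change in `COC(OC)/[CH:8]=[CH:3]/[CH2:7][Si:4](F)(F)F>>COC(OC)[C@H:8]([CH:3]=[CH2:7])[Si:4](F)(F)F`: Si4-C7 breaks and Si4-C8 forms. The step drawn here, read from left to right, is a 1,3-silyl shift of an allylsilane. I read the groups next. Si4 carries three fluorines, and all three stay on it. C7 is a methylene end joined to C3. C8 is the other end of the double bond, and it bears the carbon with two methoxy groups. The three-carbon chain has to reorganise as well. C7-C3 rises to a double bond. C3-C8 drops to a single bond. So silicon moves from one end of the chain to the other, and the double bond moves the opposite way.

That leaves me with open questions. How long are the two silicon-carbon bonds at the transition state? How far has each one come? Does anything stop on the way?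

I take the geometry now. The bond that breaks starts with Si4-C7 at 1.85 Å at the reactant end of the path, and the bond that forms ends with Si4-C8 at 1.87 Å at the product end of the path. Between those ends, the optimised structure has lengths of 2.18 Å for Si4-C8 and 2.15 Å for Si4-C7 at the transition state.

Next I need a measure of progress. Charges are IAO charges and bond orders are Wiberg bond orders in the IAO basis, at B3LYP-D3(BJ)/def2-SVP. The silicon bonds show a bond order of 0.34 for Si4-C8 at the transition state and a bond order of 0.37 for Si4-C7. I turn to the chain, which shows a bond order of 1.28 for C7-C3 and a bond order of 1.29 for C3-C8. How far is that along the way? Si4-C8 has covered 40% of the way to its product bond order, and Si4-C7 has covered 58% of the way to its product bond order. I take the mean as well: the two forming and breaking bonds have made 49% of their change in bond order on average. The saddle point is central. The path has a single stage.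

What happens to the charge as silicon crosses? I check silicon itself, with a charge of 1.78 e on Si4 at the reactant end of the path and a charge of 1.78 e on Si4 at the transition state. Then I check the carbon it leaves, with a charge of -0.58 e on C7 at the reactant end of the path and a charge of -0.47 e on C7 at the transition state. Last comes the carbon it reaches, with a charge of -0.17 e on C8 at the reactant end of the path and a charge of -0.33 e on C8 at the transition state.

Now I ask how high the crossing is. Barriers are counted from the reactant at its lowest located minimum; unless something else is named they are given in electronic energy, in the gas phase, at PBE0-D3(BJ)/def2-SVP//B3LYP-D3(BJ)/def2-SVP. The climb comes out as a barrier of 40.1 kcal/mol at PBE0-D3(BJ)/def2-SVP//B3LYP-D3(BJ)/def2-SVP in the gas phase, in electronic energy, above the reactant at its lowest located minimum. Where does the step end? I finish the path with a reaction energy of 2.1 kcal/mol at PBE0-D3(BJ)/def2-SVP//B3LYP-D3(BJ)/def2-SVP in the gas phase, in electronic energy, between the reactant and the product, each at its lowest located minimum.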